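`Clc1ccc([CH:6]=[N+:2]=[N-:4])cc1.C1[CH:8]=[CH:7]1`

The bonds of this step change within a ring of five atoms at the saddle point: C6, N2 and N4 of the diazo compound `Clc1ccc([CH:6]=[N+:2]=[N-:4])cc1` and the two alkene carbons C7 and C8 of `C1[CH:8]=[CH:7]1`. As drawn, the chain C6, N2, N4 carries a positive formal charge on N2 and a negative one on N4, and C6 bears the chlorophenyl ring. In cyclopropene, C7 and C8 are joined by the double bond of a ring of three carbons. The product `Clc1ccc([C@H:6]2[N:2]=[N:4][C@@H:7]3C[C@H:8]23)cc1` tells which contacts are made. C6-C8 forms and N4-C7 forms, two new bonds at the two ends of the chain. C6-N2 drops to a single bond, and C8-C7 drops to a single bond that is shared by the two rings of the product. No bond of either molecule breaks.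

The saddle point and the minima on both sides were optimised at B3LYP-D3(BJ)/def2-SVP in the gas phase; each further level is a single point on those structures. Two questions remain open. How high is the barrier at each level? By how much does each number differ from that of the geometry's own level? One convention comes ahead of the energies: unless something else is named, an energy here is an electronic energy at B3LYP-D3(BJ)/def2-SVP in the gas phase, and a barrier is counted from the separated molecules.

For the approach of the two molecules, the optimisation level yields a barrier of 6.3 kcal/mol in electronic energy above the separated molecules at B3LYP-D3(BJ)/def2-SVP in the gas phase. Next in the series stands a barrier of 8.3 kcal/mol in electronic energy above the separated molecules at B3LYP-D3(BJ)/def2-TZVP//B3LYP-D3(BJ)/def2-SVP in the gas phase. The third entry is a barrier of 7.2 kcal/mol in electronic energy above the separated molecules at PBE0-D3(BJ)/def2-TZVP//B3LYP-D3(BJ)/def2-SVP in the gas phase. The fourth is a barrier of 8.9 kcal/mol in electronic energy above the separated molecules at M06-2X/6-311+G(d,p)//B3LYP-D3(BJ)/def2-SVP in the gas phase.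

The reaction energies are a separate matter. For the closure to the bicyclic product the calculation finds a reaction energy in electronic energy between the separate, relaxed molecules of the two sides at B3LYP-D3(BJ)/def2-SVP in the gas phase that comes to -55.4 kcal/mol. The second level has a reaction energy in electronic energy between the separate, relaxed molecules of the two sides at B3LYP-D3(BJ)/def2-TZVP//B3LYP-D3(BJ)/def2-SVP in the gas phase that comes to -52.3 kcal/mol. With the third comes a reaction energy in electronic energy between the separate, relaxed molecules of the two sides at PBE0-D3(BJ)/def2-TZVP//B3LYP-D3(BJ)/def2-SVP in the gas phase that comes to -62.4 kcal/mol. The fourth returns a reaction energy in electronic energy between the separate, relaxed molecules of the two sides at M06-2X/6-311+G(d,p)//B3LYP-D3(BJ)/def2-SVP in the gas phase that comes to -60.5 kcal/mol.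

What remains are the shifts of the barrier against the level of the geometry, in the same order. In electronic energy in the gas phase, the change from B3LYP-D3(BJ)/def2-SVP to B3LYP-D3(BJ)/def2-TZVP//B3LYP-D3(BJ)/def2-SVP raises the barrier, counted from the separated molecules, by 1.9 kcal/mol. In electronic energy in the gas phase, the change from B3LYP-D3(BJ)/def2-SVP to PBE0-D3(BJ)/def2-TZVP//B3LYP-D3(BJ)/def2-SVP moves the barrier, counted from the separated molecules, by 0.8 kcal/mol, which counts as about the same. In electronic energy in the gas phase, the change from B3LYP-D3(BJ)/def2-SVP to M06-2X/6-311+G(d,p)//B3LYP-D3(BJ)/def2-SVP raises the barrier, counted from the separated molecules, by 2.6 kcal/mol.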